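`C[C@@:6]1(C2CCC2)[CH2:9][CH:8]=[N:7]1>>C/[C:6](C1CCC1)=[N:7]\[CH:8]=[CH2:9]`

`CC(=O)O[C@:6]1(C)[CH2:9][CH:8]=[N:7]1>>CC(=O)O/[C:6](C)=[N:7]/[CH:8]=[CH2:9]`

Taken from left to right as drawn, the one reaction is a four-electron ring opening of a 1-azetine and so is the other.

The single change between the two structures is one group: a cyclobutyl ring in the cyclobutyl member, and an acetoxy group, joined through an oxygen atom, in the acetoxy member. The left-hand side of each reaction is a four-membered ring of one nitrogen atom and three carbon atoms. Its atoms run C6, N7, C8, C9 and back to C6, with a double bond between N7 and C8. The right-hand side of each reaction is an open chain that runs from C6 through N7 and C8 to C9, a terminal methylene carbon. The C9-C6 bond is gone on the right-hand side. There, N7-C6 and C9-C8 are double bonds, and C8-N7 is a single bond. On each side the changed group stands on C6, an atom at one end of the lost bond and of the new double bond to N7.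

The four reaction energies are electronic energies, computed for the gas phase; for both members the reaction energy is taken between the reactant and the product, each at its lowest located minimum, right-hand side less left-hand side; which member has the lower, that is the more negative, reaction energy is said only for differences above 1.0 kcal/mol; reactants and products keep the structures optimised at B3LYP-D3(BJ)/def2-SVP, at whichever level their energy is computed.

For the reaction energy at B3LYP/def2-SVP the calculation returns -9.8 kcal/mol for the cyclobutyl member and -11.6 kcal/mol for the acetoxy member; the two differ by 1.8 kcal/mol, with the acetoxy member the lower.

The cyclobutyl member has a reaction energy of -8.5 kcal/mol at B3LYP-D3(BJ)/def2-SVP, the acetoxy member one of -10.4 kcal/mol; the difference comes to 1.9 kcal/mol, and the lower value belongs to the acetoxy member.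

On paper, the acetoxy member's reaction forwards and the cyclobutyl member's backwards add up to an exchange, whose energy is the acetoxy member's reaction energy less the cyclobutyl member's.

Putting B3LYP-D3(BJ)/def2-SVP in place of B3LYP/def2-SVP shifts the cyclobutyl member's reaction energy by +1.3 kcal/mol and the acetoxy member's by +1.2 kcal/mol; the difference was -1.8 kcal/mol and becomes -1.9 kcal/mol: a change of 0.1 kcal/mol.

Within the class (399 counted pairs from 336 reactions), a reaction energy shifts by 1.0 kcal/mol in the median, a difference by 0.3 kcal/mol (sizes only); eight in ten differences change by 0.7 kcal/mol at most; a lower member can be named at B3LYP/def2-SVP in 312 pairs: at B3LYP-D3(BJ)/def2-SVP the same member is lower in 297, the other in 1, and the call is too close in 14; this pair was itself counted.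

On a further pair from this class, the difference at B3LYP-D3(BJ)/def2-SVP can be put equal to the one at B3LYP/def2-SVP, a rule that is off by 0.7 kcal/mol or less eight times out of ten; the ranking is kept in 297 of 312 ranked pairs; the 0.3 kcal/mol of a difference compares with 1.0 kcal/mol for a reaction energy on its own: at least double; agreement between the two settings is counted; the accuracy of either level is a separate matter.

For this pair the rule is off by 0.1 kcal/mol, a miss within the 0.7 kcal/mol that covers eight pairs in ten; the ranking is the same both times: the acetoxy member lies lower at B3LYP/def2-SVP and at B3LYP-D3(BJ)/def2-SVP.

How often such an estimate holds was counted on some computed cases of the class; for further cases it may hold less often.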